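The forecaster thought first about the two structures alone, and we should do the same. Here they are on the board: `ClC(Cl)(Cl)[C:1]([O:2][C@H:3](c1ccccn1)[CH:8]=[CH2:6])=[NH:4]>>ClC(Cl)(Cl)[C:1](=[O:2])[NH:4][CH2:6]/[CH:8]=[CH:3]/c1ccccn1`. As drawn, from left to right, this step is a [3,3]-sigmatropic rearrangement of an allylic imidate to an amide (the Overman type).

Let us read the left side slowly. C1 carries the trichloromethyl group, is double-bonded to N4 and is single-bonded to O2. O2 is joined to C3, and C3 carries a pyridine ring and C8, which is double-bonded to C6. On the right, N4 is joined to C6, and C3 and C8 share the double bond. As drawn, N4-C6 forms and O2-C3 breaks. C1-O2 rises to a double bond and N4-C1 drops to a single bond. C3-C8 rises to a double bond and C8-C6 drops to a single bond. The atoms C1, O2, C3, C8, C6 and N4 make up the reacting ring of six atoms.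

The forecaster reasoned that the trichloromethyl group would draw electron density from C1 and weaken O2-C3. It reasoned that the pyridine ring should stabilise positive character developing at C3. The forecaster concluded that the breaking bond would stretch considerably while the new bond was still poorly formed. The forecaster expected O2-C3 to be long at the transition state, and it expected N4-C6 to be quite long as well. The forecaster argued that the new carbon-oxygen double bond and the conjugation of the new alkene with the pyridine ring would make the step strongly exothermic. With the alkene shift only partly accomplished, the transition state should stand somewhat short of the midpoint, and the forecaster called that early. The forecaster judged that the pyridine ring and the electron-poor imidate would help to hold the barrier down.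

Now we turn to the calculation: what follows is electronic energy at PBE0-D3(BJ)/def2-TZVP on geometries from B3LYP-D3(BJ)/def2-SVP in the gas phase, with each barrier counted from the minimum at the reactant end of the path, wherever nothing else is named. We follow the path from its reactant end, and the path runs in one stage. Across the whole step we have a reaction energy that comes to -25.0 kcal/mol in electronic energy between the minima at the two ends of the path at PBE0-D3(BJ)/def2-TZVP//B3LYP-D3(BJ)/def2-SVP in the gas phase. For the climb, the calculation finds a barrier of 28.3 kcal/mol in electronic energy above the minimum at the reactant end of the path at PBE0-D3(BJ)/def2-TZVP//B3LYP-D3(BJ)/def2-SVP in the gas phase. The blind forecast of 26.0 kcal/mol for the barrier in electronic energy above the minimum at the reactant end of the path at PBE0-D3(BJ)/def2-TZVP//B3LYP-D3(BJ)/def2-SVP in the gas phase turned out 2.3 kcal/mol too low.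

Let us stop at the saddle point, where the ring of six atoms lies roughly as in the chair form of cyclohexane. The forming bond ends at N4-C6 at 1.45 Å at the product end of the path, and the optimised saddle point has N4-C6 at 2.37 Å at the transition state. The forecast of 2.30 Å for N4-C6 turned out 0.07 Å too short, which counts as a hit. The breaking bond starts from O2-C3 at 1.44 Å at the reactant end of the path and reaches O2-C3 at 2.02 Å at the transition state. The forecast of 2.20 Å for O2-C3 turned out 0.18 Å too long.

Next we look at the electrons, and we write the definitions on the board: by bond order is meant the Wiberg bond order in the IAO basis, by charge the IAO charge, at B3LYP-D3(BJ)/def2-SVP. The two bonds that form and break carry an N4-C6 bond order of 0.21 at the transition state and an O2-C3 bond order of 0.34. On the side of C1, the ring has a C1-O2 bond order of 1.37 and an N4-C1 bond order of 1.61. On the other side, we read a C3-C8 bond order of 1.33 and a C8-C6 bond order of 1.60. Two atoms of the ring are worth a glance as well. O2 carries a charge of -0.33 e on O2 at the reactant end of the path and a charge of -0.45 e on O2 at the transition state. C6 carries a charge of -0.26 e on C6 at the reactant end of the path and a charge of -0.16 e on C6 at the transition state.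

How far along is the saddle point, then? Bond by bond, N4-C6 has made 22% of its change in bond order, and O2-C3 has made 62% of its change in bond order. Setting the two side by side, at the transition state, N4-C6 is less advanced than O2-C3. On average the two forming and breaking bonds stand at 42% of their change in bond order at the transition state. The blind forecast that the transition state would be early does not hold: the saddle point is central.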